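How high is the barrier for turning one half of this molecule against the other? Set that question aside for a moment and look at the drawing.

`CC1(C)CCC(C)(C)c2c1c[c:6]([CH3:2])[c:9](-[n:1]1[c:7]3[cH:3]cc(C(=O)O)cc3[nH][c:8]1=[O:10])[cH:5]2`

Begin at C9. It belongs to a benzene ring, and that ring is fused to a saturated six-membered ring whose carbons beside the fusion each carry a pair of methyl groups. Those methyl groups sit at the far end of the molecule, away from the bond we care about. Now cross the bond N1-C9. N1 belongs to a five-membered ring, where C8 lies between N1 and a second nitrogen bearing a hydrogen. That ring is fused through C7 to another benzene ring, which carries a carboxylic acid group.

What moves here? No bond forms or breaks: this is a turn around the bond between two aromatic rings, by way of the flat form. All the figures you will meet come from one calculation. Both energies and geometries come from the neural network potential OrbMol v2. Now read the surroundings of the moving bond. Of the four atoms beside the axis, C6 bears a methyl group, C5 bears a hydrogen, C7 belongs to a fused ring and C8 bears a carbonyl oxygen. Find H3 as well: it sits on the benzene ring, on the carbon next to C7. H2 is one of the methyl hydrogens.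

The drawing leaves several things open, so take them in turn. Which atoms meet as the halves go by? Going through the plane brings C7 past C5 and C8 past C6. How far does the turn carry them? The twist of one ring against the other moves from about 65° through 2° in the transition state to about 65°. At the saddle point the torsion C7-N1-C9-C6 comes to 175°. How near do the outer atoms come? At the transition state, where C7 meets C5, H3···H5 is down to 1.74 Å, and where C8 passes C6, O10···H2 closes to 2.30 Å at the saddle. Does the bond at the centre give way? N1-C9 goes from 1.43 Å before the turn to 1.45 Å in the transition structure and to 1.43 Å after the turn. And the angle at N1? The angle C7-N1-C9 goes from 126° through 127° at the saddle to 125°.

The potential imitates ωB97M-V with def2-TZVPD. Now for the energies, and our opening question. Barriers count from the starting minimum, as gas-phase electronic energy. To get across, the molecule must climb a barrier of 21.6 kcal/mol. The path started from a single starting conformer. Start and end are drawn alike, but do they lie level? The end lies at 0.1 kcal/mol against the start, which counts as level. And what about the other way through the plane? The passage with C7 facing C6 was not computed.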